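Start at the reactant end of the path, where every bond still stands as drawn on the left of the step: `O=[C:8]=[C:9](F)F.N#C[C:4]#[C:1]C#N>>N#C[C:4]1=[C:1](C#N)[C:9](F)(F)[C:8]1=O`. The left side holds two small molecules. The ketene `O=[C:8]=[C:9](F)F` has its central carbon, C8, bound to oxygen on one side and to C9 on the other, both by double bonds, and C9 carries two fluorine atoms. The alkyne `N#C[C:4]#[C:1]C#N` has C4 and C1 joined by a triple bond, and each of these two carbons carries one cyano group. The molecule reads the same from either end, and the labels fix the pairing: C8 meets C4, and C9 meets C1.

The step drawn here, read from left to right, is a [2+2] cycloaddition of a ketene with an alkyne to a cyclobutenone.

The product `N#C[C:4]1=[C:1](C#N)[C:9](F)(F)[C:8]1=O` contains a four-membered ring. Two bonds close it: C9-C1 forms, and C8-C4 forms. C9-C8 drops to a single bond. C4-C1, triple on the left, is a double bond on the right. C8 keeps its oxygen, C9 keeps both fluorine atoms, and C4 and C1 keep their cyano groups.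

The drawing leaves open how the two new bonds share the work and how high the way over lies. To follow that along the path, two conventions are needed. Here the level is B3LYP-D3(BJ)/def2-SVP in the gas phase, energies are told in electronic energy and a barrier is measured from the complex of the two partners, save where something else is named. The bond orders are of Wiberg's kind, in the IAO basis. The path runs in two stages through a single transition state, with no minimum between them.

Where does the transition state lie? 12% of the stretch of the path in which the bonds change lies before the transition state. The climb to it comes out as a barrier that comes to 14.7 kcal/mol in electronic energy above the complex of the two partners at B3LYP-D3(BJ)/def2-SVP in the gas phase. Beside it stands a barrier that comes to 20.0 kcal/mol in electronic energy above the complex of the two partners at ωB97M-V/def2-TZVP//B3LYP-D3(BJ)/def2-SVP in the gas phase.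

How far have the two forming bonds come at the transition state? At the transition state the two forming bonds stand, on average, at 23% of their change in bond order; under 40% counts as early and over 60% as late, so it is early; the per cent of the stretch measures something else, the place on the way. Which of them stands further along there? C8-C4 is further along than C9-C1 at the transition state.

Do the two bonds change together or one after the other? Along the path C8-C4 changes before C9-C1. At what place on the stretch does each new bond reach the middle of its change? C8-C4 has made half of its change by 15% of the stretch of the path in which the bonds change, and C9-C1 has made half of its change by 68% of that stretch.

On the alkyne, the atom to watch is C4, with C8 as its partner, and then C1, with C9 as its partner. 24% into the stretch of the path in which the bonds change, the electronic energy at B3LYP-D3(BJ)/def2-SVP in the gas phase stands at 8.6 kcal/mol above the complex of the two partners; C9-C1 is 2.81 Å long (bond order 0.23), C8-C4 is 1.57 Å long (0.77).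

The pair to watch next is C9 and C1, with C8 and C4 beside them. 99% into that stretch the energy stands at -33.2 kcal/mol; C9-C1 is 1.65 Å long (bond order 0.85), C8-C4 is 1.51 Å long (0.92).

From the point at 99% of that stretch the energy has 27.8 kcal/mol yet to fall to the minimum at the product end of the path. The step as a whole has a reaction energy of -61.0 kcal/mol in electronic energy between the minima at the two ends of the path at B3LYP-D3(BJ)/def2-SVP in the gas phase.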